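What did the forecaster have in front of it, and what was withheld? It had the two drawn structures, `[CH2:9]=[CH:1][O:3][CH2:6][C:5](=[CH2:4])c1ccncc1` and `[CH2:6]=[C:5]([CH2:4][CH2:9][CH:1]=[O:3])c1ccncc1`, the list of bonds that change, and the statement that the reacting atoms close a ring of six atoms in a chair. It had no number of any kind. The drawing alone says this much: C9-C4 forms and O3-C6 breaks. C1-O3 rises to a double bond, C6-C5 rises to a double bond, C9-C1 drops to a single bond, and C5-C4 drops to a single bond. A pyridyl ring stands on C5, the middle carbon of the three-carbon unit C4, C5, C6.

How did the reasoning go from there? The forecaster reasoned that the pyridyl ring would be conjugated with a double bond at C5 on both sides of the step, and that it should therefore steady both ends about alike. It thought that the ring would stay conjugated with the three-carbon unit at the saddle point too, so it expected a barrier close to that of the same rearrangement with no substituent at C5. For the geometry, the forecaster pictured the carbon-oxygen bond as stretched beyond an ordinary single bond yet still holding, and it expected the new carbon-carbon contact to be the longer of the two distances. It judged that the bond orders would change about midway, so it guessed a central transition state.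

What has to be known before anything else? Whether the step is really one event: the path has a single stage. Then the distances can be asked for, one bond at a time. The carbon-oxygen bond starts as O3-C6 at 1.42 Å at the reactant end of the path, and the optimised saddle point has O3-C6 at 1.89 Å at the transition state. On this distance, the forecast of 1.93 Å for O3-C6 came out 0.04 Å too long, which counts as a hit. The carbon-carbon contact is the second question. At the same saddle point the calculation finds C9-C4 at 2.31 Å, on the way to C9-C4 at 1.54 Å at the product end of the path. The blind forecast of 2.25 Å for C9-C4 at the transition state came out 0.06 Å too short, which counts as a hit.

Distances alone do not tell how much bonding has changed hands, and for that a definition is needed: bond orders are Wiberg bond orders in the IAO basis and charges are IAO charges, at B3LYP-D3(BJ)/def2-SVP. With it, the saddle point shows O3-C6 with a bond order of 0.46 at the transition state and C9-C4 with a bond order of 0.33. Counted as progress, O3-C6 has made 51% of its change in bond order, and C9-C4 has made 34% of its change in bond order. Over the pair, the two forming and breaking bonds have made 42% of their change in bond order on average. The four bonds that only change their order can be asked about as well: the computed structure has C1-O3 with a bond order of 1.37 and C6-C5 with a bond order of 1.33, beside C9-C1 with a bond order of 1.52 and C5-C4 with a bond order of 1.49. As to where the saddle point lies between the two ends, the blind forecast that the transition state would be central holds: the transition state is central.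

How high is it, and counted how? The convention comes before any energy: the level is ωB97M-V/def2-TZVP//B3LYP-D3(BJ)/def2-SVP in the gas phase and the energies are given in free energy (low modes after Grimme, 1 atm), unless something else is named; a barrier is counted from the reactant at its lowest located minimum. Where does the step end? The computed result is a reaction energy of -19.2 kcal/mol in free energy (low modes after Grimme, 1 atm) between the separate, relaxed molecules of the two sides at ωB97M-V/def2-TZVP//B3LYP-D3(BJ)/def2-SVP in the gas phase. Does the medium matter to the height? In the calculation, going from the gas phase to a conductor-like polarizable continuum model of toluene at B3LYP-D3(BJ)/def2-SVP, in electronic energy, moves the barrier, counted from the reactant at its lowest located minimum, by 0.4 kcal/mol, which counts as about the same, and going from the gas phase to a conductor-like polarizable continuum model of acetonitrile at B3LYP-D3(BJ)/def2-SVP, in electronic energy, moves the barrier, counted from the reactant at its lowest located minimum, by 0.9 kcal/mol, which counts as about the same. How much hangs on the functional? A sceptic looks at another one, and finds a 30.5 kcal/mol barrier in free energy (low modes after Grimme, 1 atm) above the reactant at its lowest located minimum at M06-2X/def2-TZVP//B3LYP-D3(BJ)/def2-SVP in the gas phase. The climb to the saddle point comes out as a 29.8 kcal/mol barrier in free energy (low modes after Grimme, 1 atm) above the reactant at its lowest located minimum at ωB97M-V/def2-TZVP//B3LYP-D3(BJ)/def2-SVP in the gas phase. Against that figure, the blind forecast of 28.5 kcal/mol for the barrier in free energy (low modes after Grimme, 1 atm) above the reactant at its lowest located minimum at ωB97M-V/def2-TZVP//B3LYP-D3(BJ)/def2-SVP in the gas phase came out 1.3 kcal/mol too low, which counts as a hit.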